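In `CC(C)(c1ccccc1)[C:2]#[CH:8].Cl[B:6](Cl)[Cl:4]>>CC(C)(c1ccccc1)/[C:2](=[CH:8]/[Cl:4])[B:6](Cl)Cl` the bonds to be made are C2-B6 and C8-Cl4, and the bond to be broken is B6-Cl4. As drawn, from left to right, this step is a haloboration of an alkyne, boron and the halogen adding to one side over four centres. The left side holds two separate molecules. One is the terminal alkyne `[CH:8]#[C:2]C(C)(C)c1ccccc1`. Its two reacting atoms are the carbons of the triple bond, and they are not alike as drawn. C8 is the open end of the alkyne and carries a hydrogen as its one substituent. C2, the inner carbon, carries a quaternary carbon bearing two methyl groups and a phenyl ring, and that substituent stands right beside the place where C2-B6 forms. The other molecule is boron trichloride, `Cl[B:6](Cl)[Cl:4]`, with three chlorines on B6 and no formal charge on any atom. Cl4 is one of those three chlorines, and the drawing gives it no mark that sets it apart from the other two until it moves. The right side is a single molecule, the alkenyl dichloroborane `CC(C)(/[C:2](=[CH:8]/[Cl:4])[B:6](Cl)Cl)c1ccccc1`. In it, boron sits on the inner, substituted carbon C2, and the chlorine sits on the end carbon C8, which still has its hydrogen. C2-C8 is drawn triple on the left and double on the right. The double bond is drawn with a fixed geometry: B6 and Cl4 stand on the same side of it, and the quaternary carbon on C2 stands opposite Cl4. B6 ends up with two chlorines and a carbon. In this class two molecules become one; the geometries, the harmonic frequencies and the energies all come from one level, B3LYP-D3(BJ)/def2-SVP in the gas phase; each reaction energy is the difference between the separate, relaxed molecules of the two sides: what the product side has, less what the reactant side has; free energies are for ideal gases at 298.15 K, each species at 1 atm. The electronic reaction energy of this step, -19.9 kcal/mol, becomes -5.2 kcal/mol in free energy: the correction amounts to +14.7 kcal/mol. By itself the entropy term is +12.3 kcal/mol: of two molecules' translation and rotation only one molecule's is left in the product; zero-point energy and thermal enthalpy make up the other +2.4 kcal/mol of the correction. Across all classes, over 22,021 computed steps in which two molecules become one (none larger than 28 non-hydrogen atoms), the middle one of the corrections is +18.1 kcal/mol; four in five stay between +16.1 kcal/mol and +19.7 kcal/mol; a step of an unknown class can go by this: add 18.1 kcal/mol to its electronic reaction energy, give or take 2.0 kcal/mol. That count is mostly of cycloadditions, though, and a whole class of any kind can lie outside its margin, often at about 15 kcal/mol. Set apart as this class, 62 counted steps show a median correction of +13.7 kcal/mol, with +12.6 kcal/mol to +14.6 kcal/mol for four in five; this step lies over that range. The finer rule puts the reaction energy in free energy of a further step of the class at its electronic reaction energy plus 13.7 kcal/mol, margin 1.1 kcal/mol, that range's farthest reach from its median; such a margin covers the correction alone and says nothing of how accurate either reaction energy is. For this step the coarser estimate is -1.8 kcal/mol, the computed value -5.2 kcal/mol: 3.4 kcal/mol away, outside the coarser rule's margin of 2.0 kcal/mol. The class's rule yields -19.9 kcal/mol plus 13.7 kcal/mol, that is -6.2 kcal/mol, and leaves 1.0 kcal/mol to the computed -5.2 kcal/mol: inside the class's margin of 1.1 kcal/mol; the nearer estimate is the class's; since the class's margin is the longer side of the class's range, a step beyond the end nearer the median can still lie inside that margin.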